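On seeing `Fc1c(F)c(F)c([N:4]=[N+:7]=[N-:5])c(F)c1F.N#CC[CH:1]=[CH2:6]>>N#CC[C@H:1]1[N:5]=[N:7][N:4](c2c(F)c(F)c(F)c(F)c2F)[CH2:6]1`, the forecaster thought of the ring of fluorines on the azide nitrogen.

I slow down and read the drawing myself. As drawn, from left to right, this step is a 1,3-dipolar cycloaddition of an azide to an alkene. Partner A is `[N-:5]=[N+:7]=[N:4]c1c(F)c(F)c(F)c(F)c1F`, which bears N4, N5 and N7, and partner B is `[CH2:6]=[CH:1]CC#N`, which bears C1 and C6. Two bonds form: N4-C6 and N5-C1. C6-C1 drops to a single bond. N4-N7 drops to a single bond. The product holds a ring of five atoms. N4 keeps its aryl ring in that product. C1 carries the chain that ends in the cyano group. C6 is the bare methylene end of the alkene. That much I can commit to from the drawing alone.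

Back to the forecaster. It reasoned that the fluorinated ring would make the azide electron-poor and lower its empty orbital. The forecaster reasoned that the filled orbital of the alkene would then be the main donor. The forecaster judged that the cyano group would act inductively across its saturated carbon. It concluded that the alkene would be only modestly deactivated. The forecaster expected a moderately favorable orbital match from this pairing. It inferred a barrier from that match. The forecaster reasoned that the terminal nitrogen N5 would carry the larger coefficient in the accepting orbital. It expected N5-C1 to be the shorter forming bond. The forecaster thought the fluorinated ring on N4 would hold N4-C6 back. It expected N4-C6 to be the longer of the pair. It concluded that the transition state would sit centrally between reactants and product.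

That is the forecast, and now I turn to the calculation. I go to the saddle point. It carries a single imaginary frequency of 393i cm-1. Along the path the bonds change in one stage.

I start with the contact at the methylene end. The optimised structure has N4-C6 at 2.12 Å at the transition state. The forecast of 2.30 Å for N4-C6 proved 0.18 Å too long. On the other side of the ring-to-be I read N5-C1 at 2.13 Å. The forecast of 2.15 Å for N5-C1 proved 0.02 Å too long, which counts as a hit. For scale I set these beside the product, with N4-C6 at 1.47 Å at the product end of the path and N5-C1 at 1.49 Å.

How far have the bonds come? Bond orders are Wiberg bond orders in the IAO basis and charges are IAO charges, at B3LYP-D3(BJ)/def2-SVP. I read an N4-C6 bond order of 0.34 at the transition state and an N5-C1 bond order of 0.37. The old bonds show a C6-C1 bond order of 1.54 and an N4-N7 bond order of 1.37. I take the two forming bonds as a pair. On average the two forming bonds stand at 36% of their change in bond order. The blind forecast that the transition state would be central does not hold: this is an early transition state.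

Last comes the energy. The level is B3LYP-D3(BJ)/def2-TZVP//B3LYP-D3(BJ)/def2-SVP in the gas phase, the energies are given in electronic energy with zero-point energy and a barrier is counted from the separated molecules, unless something else is named. Shaping the partners has a price. The electronic distortion energy of partner B at B3LYP-D3(BJ)/def2-SVP in the gas phase, 7.8 kcal/mol, is smaller than that of partner A, 22.3 kcal/mol. Between the distorted partners I find an electronic interaction energy of -20.2 kcal/mol between the two distorted partners at the transition state at B3LYP-D3(BJ)/def2-SVP in the gas phase. Across the whole step the calculation gives a -16.9 kcal/mol reaction energy in electronic energy with zero-point energy between the separate, relaxed molecules of the two sides at B3LYP-D3(BJ)/def2-TZVP//B3LYP-D3(BJ)/def2-SVP in the gas phase. Now the height I have been heading for. The step faces a 15.3 kcal/mol barrier in electronic energy with zero-point energy above the separated molecules at B3LYP-D3(BJ)/def2-TZVP//B3LYP-D3(BJ)/def2-SVP in the gas phase. The blind forecast of 18.5 kcal/mol for the barrier in electronic energy with zero-point energy above the separated molecules at B3LYP-D3(BJ)/def2-TZVP//B3LYP-D3(BJ)/def2-SVP in the gas phase proved 3.2 kcal/mol too high. With the geometries unchanged, a better level, ωB97M-V/def2-TZVP, gives this step a reaction energy of -26.2 kcal/mol with zero-point energy.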